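In `N[c:3]1[nH][cH:2][c:4](O)[cH:1]1>>N[C:3]12N[CH:2]1[C:4](O)=[CH:1]2` one bond has to be made, C3-C2, and none has to be broken outright; the other three changes are changes of order, at C4-C2, C4-C1 and C3-C1. The steps of its class are taken from two public data sets and computed anew: those in which the same pattern of bonds between the same elements forms, breaks and changes in order.

What is the reactant? It is a pyrrole, `N[c:3]1[cH:1][c:4](O)[cH:2][nH]1`: a five-membered ring of four carbons and one nitrogen, and that nitrogen carries a hydrogen. Going round from the nitrogen, the ring runs through C3, C1, C4 and C2 and back.

What sits at the reacting atoms? C3 bears an amino group and is bonded to the ring nitrogen. C4 bears a hydroxy group. C1 and C2 each bear one hydrogen, and C2 is the other carbon bonded to the ring nitrogen. All four reacting atoms are ring carbons.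

Which atoms meet? C3 and C2 stand on either side of the ring nitrogen, and the new bond joins these two carbons across the ring.

How do the bond orders change? Drawn with alternating bonds, the reactant has double bonds at C3-C1 and C4-C2 and a single bond at C4-C1. C3-C1 drops to a single bond. C4-C2 drops to a single bond. C4-C1 rises to a double bond.

What is new in the product, `N[C:3]12[CH:1]=[C:4](O)[CH:2]1N2`? It has a three-membered ring of C3, C2 and the nitrogen and a four-membered ring of C3, C2, C4 and C1, and the two rings share C3-C2. C3 now bears the amino group on four single bonds, and the hydroxy group stands on C4 at the new double bond.

On geometries from B3LYP-D3(BJ)/def2-SVP throughout: electronic energies in the gas phase, with barriers from the minimum at the reactant end of the path.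

-0.9 kcal/mol: by so much this step's barrier moves from M06-2X/def2-TZVP, 81.8 kcal/mol, to ωB97M-V/def2-TZVP, 80.9 kcal/mol.

The class's own record, 60 steps computed alike: a median move of -1.2 kcal/mol, eight of ten from -1.9 kcal/mol to -0.7 kcal/mol: this step lies inside that span.

What to allow for on a next step of this class computed alike: 0.7 kcal/mol around the barrier at M06-2X/def2-TZVP with the class's median added, as in eight of ten or more of these steps.

For this step too the sum came within the allowance: 80.6 kcal/mol, 0.3 kcal/mol from its barrier at ωB97M-V/def2-TZVP; with nothing added the two barriers lie 0.9 kcal/mol apart; this step is one of the 60 steps counted.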